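Bond to make in `C/[N:7]=[CH:8]/[C:9](OC(F)(F)F)=[N+:3]=[N-:6]>>C[n:7]1[cH:8][c:9](OC(F)(F)F)[n:3][n:6]1`: N7-N6. Bond to break: none.

The step drawn here, read from left to right, is a ring closure of an alpha-diazoimine to a 1,2,3-triazole.

Left side: an open chain with no ring in it. N7 is the imine nitrogen; it carries a methyl group and is double-bonded to C8. C8 carries one hydrogen and is singly bonded to C9. C9 carries a trifluoromethoxy group and is the carbon of the diazo unit, double-bonded to N3, which is double-bonded in turn to N6. N3 has a formal plus charge and N6 a formal minus charge. N6 is the terminal atom, bonded to N3 alone.

Right side: a triazole, a five-membered ring of three nitrogens and two carbons, with no formal charges. The new N7-N6 bond closes it, joining the two ends of the five-atom stretch N7, C8, C9, N3, N6. N7 now has three neighbours: the methyl carbon, C8 and N6. N3 and N6 are bare ring nitrogens, with no substituent on either. N7-C8, a double bond on the left, is a ring bond on the right, and C8-C9, a single bond on the left, is a ring bond as well.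

One set of geometries, optimised at B3LYP-D3(BJ)/def2-SVP, serves both levels; a reaction energy is the difference between the reactant and the product, each at its lowest located minimum; the comparison is of electronic energies in the gas phase. This step's reaction energy reads -28.5 kcal/mol at B3LYP-D3(BJ)/def2-SVP and -32.9 kcal/mol at ωB97M-V/def2-TZVP: a shift of -4.4 kcal/mol. In this class, with 92 steps counted, the same change of level shifts the reaction energy by -4.5 kcal/mol in the median, by -5.7 kcal/mol to -3.9 kcal/mol in eight of ten; this step, one of those counted, lies inside that span. For a further step in this class, the estimate of the reaction energy at ωB97M-V/def2-TZVP is the value at B3LYP-D3(BJ)/def2-SVP less 4.5 kcal/mol, allowing 1.2 kcal/mol, as far as that span reaches from the median; the margin is on the shift between the two levels alone, not on how accurate either level is. This step by the rule: -28.5 kcal/mol less 4.5 kcal/mol comes to -33.0 kcal/mol; at ωB97M-V/def2-TZVP the calculation gives -32.9 kcal/mol; the difference, 0.1 kcal/mol, is inside the margin.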